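The question is which bonds change in this step and what barrier it has. Read off the drawing, the reaction `O=C1CC[N+:7](=[CH2:3])[N-:1]1.C[C:4]#[C:8]c1ccc(F)cc1>>C[C:4]1=[C:8](c2ccc(F)cc2)[CH2:3][N:7]2CCC(=O)[N:1]21` has a methyl group on C4 and, on C8, a phenyl ring that carries fluorine para to C8, with C4 and C8 joined by the triple bond of the alkyne. As drawn, from left to right, this step is a 1,3-dipolar cycloaddition of an azomethine imine to an alkyne. The azomethine imine `[CH2:3]=[N+:7]1CCC(=O)[N-:1]1` is a five-membered ring built from two nitrogens, two methylene carbons and a carbonyl carbon. The two nitrogens, N1 and N7, are neighbours in that ring. N7 bears the formal positive charge and carries C3, a methylene end outside the ring, through the double bond C3-N7. N1 bears the formal negative charge, and its other ring neighbour is the carbonyl carbon. The alkyne `C[C:4]#[C:8]c1ccc(F)cc1` offers C4 and C8 to these two ends. Two bonds form: C3-C8 joins the methylene end to the aryl-bearing alkyne carbon, and N1-C4 joins the negatively charged nitrogen to the methyl-bearing alkyne carbon. C3-N7 drops to a single bond. The product `C[C:4]1=[C:8](c2ccc(F)cc2)[CH2:3][N:7]2CCC(=O)[N:1]12` holds a new five-membered ring, which shares the nitrogen-nitrogen bond with the original ring. In the new ring, C3 stands as a methylene carbon between N7 and C8, and the double bond C4-C8 carries the methyl group on C4 and the fluorophenyl ring on C8. In the product, neither nitrogen bears a formal charge. Both barriers are electronic energies in the gas phase, counted from the separated molecules, on geometries from B3LYP-D3(BJ)/def2-SVP. At B3LYP/def2-SVP this step's barrier is 16.1 kcal/mol, at B3LYP-D3(BJ)/def2-SVP 6.5 kcal/mol: a move by -9.6 kcal/mol. The moves of 392 steps computed alike in its class have the median -8.6 kcal/mol; between -10.1 kcal/mol and -7.3 kcal/mol fall eight of ten moves: this step lies inside that span. For a next step computed alike expect the barrier at B3LYP-D3(BJ)/def2-SVP within 1.5 kcal/mol of its barrier at B3LYP/def2-SVP plus the class's median: for eight of ten or more of the counted steps the allowance was enough. Left as it stands, this step's 16.1 kcal/mol at B3LYP/def2-SVP lies 9.6 kcal/mol from its barrier at B3LYP-D3(BJ)/def2-SVP; the median puts the sum at 7.5 kcal/mol, a distance of 1.0 kcal/mol: within the allowance. This step is itself among the 392 steps counted.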